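`CCC(C)(C)[C:7]#[CH:4].C[S:6][OH:9]>>CCC(C)(C)/[CH:7]=[CH:4]/[S@:6](C)=[O:9]`

`CC(C)(c1c(F)c(F)c(F)c(F)c1F)[C:7]#[CH:4].C[S:6][OH:9]>>CC(C)(c1c(F)c(F)c(F)c(F)c1F)/[CH:7]=[CH:4]/[S@:6](C)=[O:9]`

Read from left to right, both reactions drawn here are of one class: each is a syn addition of a sulfenic acid to an alkyne over five centres, giving the vinyl sulfoxide.

What stays the same in both reactions is the sulfenic acid and the alkyne end that meets it. The ethyl member and the pentafluorophenyl member take the same small partner: sulfur S6 carries a methyl group and O9, and O9 carries H9. Each alkyne is terminal, with C4 as the end carbon, still bearing its own hydrogen, and C7 as the inner carbon of the triple bond. The bond changes are the same in both members: C4-S6 forms, C7-H9 forms, and O9-H9 breaks. H9 passes from oxygen to C7, and sulfur takes the end carbon C4. C7-C4 is a triple bond in the alkyne and a double bond in the product.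

C7 is joined to a carbon with no hydrogen on it, which bears two methyl groups and one further group. That further group is the one change between the reactions. In the ethyl member it is an ethyl group. In the pentafluorophenyl member it is a six-membered benzene ring, attached through one ring carbon, with a fluorine on each of the other five. The changed group sits next to C7, on an atom that neither gains nor loses a bond.

Each product is a vinyl sulfoxide. C4 and C7 are its two alkene carbons, S6 on C4 keeps its methyl group and has a double bond to O9 as drawn, and H9 stays on C7. Across the alkene, S6 and the carbon with the two methyl groups are drawn trans.

No structure is optimised anew for the other kind of energy: geometries and harmonic frequencies are those of B3LYP-D3(BJ)/def2-SVP; no lower barrier is named where the two lie within 1.0 kcal/mol; every barrier below is computed at B3LYP-D3(BJ)/def2-SVP in the gas phase; for either member a barrier is the height above the separated molecules; the free energies are for 298.15 K, each molecule taken as an ideal gas at 1 atm; two freely moving molecules have become one body at the saddle point, which trades translation and rotation for vibration, and the free energy counts this trade where the electronic energy does not.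

In electronic energy the barrier is 9.2 kcal/mol for the ethyl member and 6.5 kcal/mol for the pentafluorophenyl member: the pentafluorophenyl member has the lower barrier, by 2.7 kcal/mol.

The ethyl member comes to a barrier of 19.6 kcal/mol in free energy, the pentafluorophenyl member to one of 17.6 kcal/mol: the pentafluorophenyl member has the lower barrier, by 2.0 kcal/mol.

The change from electronic energy to free energy moves the ethyl member's barrier by +10.4 kcal/mol and the pentafluorophenyl member's by +11.1 kcal/mol; with its sign, as the pentafluorophenyl member's barrier less the ethyl member's, the gap reads -2.7 kcal/mol and then -2.0 kcal/mol: a move of 0.7 kcal/mol.

Taking the counted pairs of the class together, 274 pairs of 197 reactions, the sizes of the moves have these medians: 10.3 kcal/mol for a barrier, 0.3 kcal/mol for a gap; for eight of ten gaps the move is 0.7 kcal/mol or less; the order that is called in electronic energy, in 119 pairs, stands in free energy in 101, is turned round in none and is too close to call in 18; this pair is among those counted.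

As for a further pair of this class, the gap in electronic energy stands for the gap in free energy, give or take 0.7 kcal/mol in eight cases of ten; a single barrier is another matter: its median move, 10.3 kcal/mol, is at least twice the gap's, 0.3 kcal/mol; these numbers leave aside how near the harmonic treatment comes to the truth.

Here the gap moves by 0.7 kcal/mol, which is within the allowance of 0.7 kcal/mol; and the order stands: the lower barrier is the pentafluorophenyl member's in electronic energy and in free energy.

How often such an estimate holds was counted on some computed cases of the class; for further cases it may hold less often.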